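Start from the drawing: `[CH:9]#[N+:3][NH-:1].Clc1ccccc1C[C:6]#[CH:2]>>Clc1ccccc1C[c:6]1[nH:1][n:3][cH:9][cH:2]1`. In `[CH:9]#[N+:3][NH-:1]`, C9 bears one hydrogen and is triply bonded to N3, which carries the formal positive charge, while N1 carries the formal negative charge and one hydrogen. In `[CH:2]#[C:6]Cc1ccccc1Cl`, C2 is the terminal alkyne carbon with one hydrogen, and C6 carries a methylene group joined to a benzene ring with a chlorine beside that attachment. What must change? C9-C2 forms and N1-C6 forms. The product `Clc1ccccc1Cc1ccn[nH]1` holds a five-membered ring with two adjacent nitrogens.

The step drawn here, read from left to right, is a 1,3-dipolar cycloaddition of a nitrile imine to an alkyne.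

What could be said from the structures alone? The forecaster reasoned that the frontier orbitals of the small dipole should match a simple alkyne reasonably well. It judged that an unactivated alkyne would give a barrier above that of an electron-poor partner. The forecaster thought that bending both linear partners toward the ring would cost some energy. The forecaster reasoned that two pi bonds would give way to two sigma bonds. It thought that the product ring would gain stabilisation and that destroying a reactive dipole would release much energy.

What must be fixed before a barrier means anything? Unless something else is named, an energy here is an electronic energy at ωB97M-V/def2-TZVP on geometries from B3LYP-D3(BJ)/def2-SVP in the gas phase and a barrier is counted from the separated molecules.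

How high is the saddle point, then? The calculation gives a barrier of 9.9 kcal/mol at ωB97M-V/def2-TZVP//B3LYP-D3(BJ)/def2-SVP in the gas phase, in electronic energy, above the separated molecules. The blind forecast of 12.0 kcal/mol for the barrier in electronic energy above the separated molecules at ωB97M-V/def2-TZVP//B3LYP-D3(BJ)/def2-SVP in the gas phase turned out 2.1 kcal/mol too high.

Which kind of energy is that number, and what do the other kinds say? With zero-point energy the calculation arrives at a barrier of 10.9 kcal/mol at ωB97M-V/def2-TZVP//B3LYP-D3(BJ)/def2-SVP in the gas phase, in electronic energy with zero-point energy, above the separated molecules. Enthalpy brings a barrier of 10.5 kcal/mol at ωB97M-V/def2-TZVP//B3LYP-D3(BJ)/def2-SVP in the gas phase, in enthalpy, above the separated molecules. The harmonic free energy brings a barrier of 21.6 kcal/mol at ωB97M-V/def2-TZVP//B3LYP-D3(BJ)/def2-SVP in the gas phase, in free energy (harmonic, 1 atm), above the separated molecules. Low modes after Grimme bring a barrier of 22.6 kcal/mol at ωB97M-V/def2-TZVP//B3LYP-D3(BJ)/def2-SVP in the gas phase, in free energy (low modes after Grimme, 1 atm), above the separated molecules.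

The standard state of a dissolved species is the reference concentration at which its free energy is counted. The harmonic treatment on the molar reference brings a barrier of 19.7 kcal/mol at ωB97M-V/def2-TZVP//B3LYP-D3(BJ)/def2-SVP in the gas phase, in free energy (harmonic, 1 M), above the separated molecules. The same reference with the Grimme low modes brings a barrier of 20.7 kcal/mol at ωB97M-V/def2-TZVP//B3LYP-D3(BJ)/def2-SVP in the gas phase, in free energy (low modes after Grimme, 1 M), above the separated molecules.

Does the choice of method move the number, with the geometries held fixed? The barrier in electronic energy above the separated molecules in the gas phase, always with the saddle point and the minima on both sides as optimised at B3LYP-D3(BJ)/def2-SVP, comes to 6.9 kcal/mol at B3LYP-D3(BJ)/def2-SVP, 10.4 kcal/mol at B3LYP/6-31G(d), 5.6 kcal/mol at B3LYP-D3(BJ)/6-31G(d), 8.7 kcal/mol at B3LYP-D3(BJ)/def2-TZVP and 9.9 kcal/mol at ωB97M-V/def2-TZVP. For the plain functional, from B3LYP-D3(BJ)/def2-SVP to B3LYP/6-31G(d)//B3LYP-D3(BJ)/def2-SVP the barrier, counted from the separated molecules, rises by 3.5 kcal/mol; both barriers are in electronic energy in the gas phase. With dispersion on that same basis, from B3LYP-D3(BJ)/def2-SVP to B3LYP-D3(BJ)/6-31G(d)//B3LYP-D3(BJ)/def2-SVP the barrier, counted from the separated molecules, falls by 1.3 kcal/mol; both barriers are in electronic energy in the gas phase. For the same functional on its other basis, from B3LYP-D3(BJ)/def2-SVP to B3LYP-D3(BJ)/def2-TZVP//B3LYP-D3(BJ)/def2-SVP the barrier, counted from the separated molecules, rises by 1.8 kcal/mol; both barriers are in electronic energy in the gas phase.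

What of a surrounding medium? At B3LYP-D3(BJ)/def2-SVP, in electronic energy, a conductor-like polarizable continuum model of acetonitrile in place of the gas phase raises the barrier, counted from the separated molecules, by 1.5 kcal/mol. With the other model, at B3LYP-D3(BJ)/def2-SVP, in electronic energy, the SMD (solvation model based on density) continuum model of acetonitrile in place of the gas phase moves the barrier, counted from the separated molecules, by 0.5 kcal/mol: the two values count as about the same. For a second solvent, at B3LYP-D3(BJ)/def2-SVP, in electronic energy, a conductor-like polarizable continuum model of toluene in place of the gas phase moves the barrier, counted from the separated molecules, by 0.9 kcal/mol: the two values count as about the same. With that solvent's other model, at B3LYP-D3(BJ)/def2-SVP, in electronic energy, the SMD (solvation model based on density) continuum model of toluene in place of the gas phase moves the barrier, counted from the separated molecules, by 0.2 kcal/mol: the two values count as about the same.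

Where does the step lead? The path shows a reaction energy of -105.8 kcal/mol at B3LYP-D3(BJ)/def2-SVP in the gas phase, in electronic energy, between the minima at the two ends of the path. The step has a reaction energy of -107.5 kcal/mol at ωB97M-V/def2-TZVP//B3LYP-D3(BJ)/def2-SVP in the gas phase, in electronic energy, between the minima at the two ends of the path. The calculation also gives a reaction energy of -112.0 kcal/mol at ωB97M-V/def2-TZVP//B3LYP-D3(BJ)/def2-SVP in the gas phase, in electronic energy, between the separate, relaxed molecules of the two sides. The blind forecast of -70.0 kcal/mol for the reaction energy in electronic energy between the separate, relaxed molecules of the two sides at ωB97M-V/def2-TZVP//B3LYP-D3(BJ)/def2-SVP in the gas phase turned out 42.0 kcal/mol too high.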